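Look at what is drawn before anything else. The nitrone `[CH2:7]=[N+:9]([O-:8])c1ccccc1` has a phenyl ring on N9, the oxygen O8 on the same nitrogen and an unsubstituted methylene end, C7. The alkyne `C[C:2]#[C:3]COC` has a methyl group on C2 and a methoxymethyl group on C3. The reaction is drawn as `c1ccc([N+:9](=[CH2:7])[O-:8])cc1.COC[C:3]#[C:2]C>>COC[C:3]1=[C:2](C)[O:8][N:9](c2ccccc2)[CH2:7]1`. C7-C3 forms, O8-C2 forms, and a five-membered ring closes in `COCC1=C(C)ON(c2ccccc2)C1`.

The second member uses `C[C:2]#[C:3]CC`: the nitrone stays, the methyl group on C2 stays, and an ethyl group stands on C3 in place of the methoxymethyl group. The group that varies sits directly on an atom that gains a bond. Both groups join C3 through a saturated carbon. On that carbon the methoxymethyl group carries an ether oxygen, and the ethyl group carries a methyl.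

The forecaster reasoned that the main orbital contact would run from the filled pi system of the nitrone into the empty pi system of the alkyne. Anything that pulled the acceptor level of the alkyne down should help. The forecaster argued that the methoxymethyl group would draw electron density through the saturated carbon. That pull should also leave C3 poorer in electrons and ease the way to the transition state. The ethyl group was thought to be a mild donor. The forecaster judged that the room taken up by the two chains would nearly cancel. The forecaster reasoned that an effect passing through one saturated carbon would stay small, and it expected the methoxymethyl member to have the lower barrier.

Here the level is ωB97M-V/def2-TZVP//B3LYP-D3(BJ)/def2-SVP in the gas phase, energies are told in electronic energy and a barrier is measured from the separated molecules, save where something else is named. The blind forecast that the methoxymethyl member would have the lower barrier holds: the barrier in electronic energy above the separated molecules at ωB97M-V/def2-TZVP//B3LYP-D3(BJ)/def2-SVP in the gas phase for the methoxymethyl member, 9.6 kcal/mol, is lower than that for the ethyl member, 11.6 kcal/mol. In the calculation, the barrier in electronic energy above the separated molecules at ωB97M-V/def2-TZVP//B3LYP-D3(BJ)/def2-SVP in the gas phase of the ethyl member lies 2.0 kcal/mol above that of the methoxymethyl member. On the size of that gap, the blind forecast of 1.2 kcal/mol for the gap by which the methoxymethyl member would lie below the other, both barriers taken in electronic energy above the separated molecules at ωB97M-V/def2-TZVP//B3LYP-D3(BJ)/def2-SVP in the gas phase, came out 0.8 kcal/mol too small, which counts as a hit.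

Now the transition state of each member. In both, the reacting atoms C7, C3, C2, O8 and N9 form a ring of five atoms. The varied group stands on C3. The bond to ask about is C7-C3, then O8-C2 at the methyl-bearing carbon. By bond order is meant the Wiberg bond order in the IAO basis, at B3LYP-D3(BJ)/def2-SVP. Side by side, the two members are about the same in the mean share of their change in bond order that the two forming bonds have made, the share of its change in bond order that C7-C3 has made, the share of its change in bond order that O8-C2 has made and the synchronicity, all at the transition state. The transition state is early in both members.

Beyond the transition state, the path ends at the ring of `COCC1=C(C)ON(c2ccccc2)C1` for the methoxymethyl member and of `CCC1=C(C)ON(c2ccccc2)C1` for the ethyl member. The reaction energy in electronic energy between the separate, relaxed molecules of the two sides at ωB97M-V/def2-TZVP//B3LYP-D3(BJ)/def2-SVP in the gas phase for the methoxymethyl member, -55.7 kcal/mol, is lower than that for the ethyl member, -52.8 kcal/mol. With the method used for the geometries, the barrier in electronic energy above the separated molecules at B3LYP-D3(BJ)/def2-SVP in the gas phase for the methoxymethyl member, 4.6 kcal/mol, is lower than that for the ethyl member, 6.5 kcal/mol.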